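A: The forecaster pictured this at once as a carbamoyl group that should wander from nitrogen to oxygen within one molecule. The starting structure is `C[C:3](=[O:7])[N:6](O)[C:1](N)=O` and the outcome is `C/C(=N\O)OC(N)=O`.

B: Which atoms take part?

A: C1 is the carbamoyl carbon, N6 the nitrogen that carries the hydroxyl group, C3 the acetyl carbon and O7 the acetyl oxygen. C1-N6 breaks and C1-O7 forms. In the drawing C3-O7 drops to a single bond, and C3-N6 rises to a double bond.

B: C3 is joined to both N6 and O7, so the reacting atoms close a ring of four.

A: The forecaster reasoned that such a tight cyclic acyl transfer should cost a great deal of energy in one step. It thought that C1 would have to bend toward O7 while letting go of N6. The forecaster argued that the amino group on C1 could steady positive character there, but it judged that the ring would outweigh this help.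

B: And where on the path would the saddle point lie?

A: The forecaster reasoned that the reactant should be the better conjugated side. It expected a late transition state, with the new bond to oxygen fairly short and the old bond to nitrogen considerably stretched.

B: Geometry, then. What are the ends of the path?

A: The calculation gives C1-N6 at 1.42 Å at the reactant end of the path, and for the new bond it gives C1-O7 at 1.37 Å at the product end of the path. At the saddle point it finds C1-O7 at 1.85 Å and C1-N6 at 1.93 Å at the transition state.

B: How far has each bond changed there?

A: A word on definitions: the bond orders are of Wiberg's kind, in the IAO basis and the charges are IAO charges, at B3LYP-D3(BJ)/def2-SVP. The calculation gives a bond order of 0.40 for C1-O7 at the transition state and a bond order of 0.38 for C1-N6. The two changing bonds at the acetyl carbon show a bond order of 1.53 for C3-N6 and a bond order of 1.31 for C3-O7.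

B: As shares of the whole change?

A: C1-O7 stands at 41% of its change in bond order, and C1-N6 stands at 63% of its change in bond order. As for the sequence, at the transition state, C1-N6 is further along than C1-O7. The calculation also gives a synchronicity of 0.78 at the transition state.

B: And the mean?

A: On average the two forming and breaking bonds stand at 52% of their change in bond order at the transition state.

B: Does C1 carry positive charge on the way?

A: The calculation puts 0.49 e on C1 at the reactant end of the path and 0.55 e on C1 at the transition state. On the nitrogen it puts -0.02 e on N6 at the reactant end of the path and -0.15 e on N6 at the transition state.

B: Now the energies. By which convention?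

A: Here the level is ωB97M-V/def2-TZVP//B3LYP-D3(BJ)/def2-SVP in the gas phase and the energies are given in electronic energy, unless something else is named; a barrier is counted from the minimum at the reactant end of the path. The calculation gives a barrier of 51.0 kcal/mol in electronic energy above the minimum at the reactant end of the path at ωB97M-V/def2-TZVP//B3LYP-D3(BJ)/def2-SVP in the gas phase. For the whole step it gives a reaction energy of 15.4 kcal/mol in electronic energy between the minima at the two ends of the path at ωB97M-V/def2-TZVP//B3LYP-D3(BJ)/def2-SVP in the gas phase.

B: Then the guesses, one by one. The height?

A: On the height, the blind forecast of 40.0 kcal/mol for the barrier in electronic energy above the minimum at the reactant end of the path at ωB97M-V/def2-TZVP//B3LYP-D3(BJ)/def2-SVP in the gas phase came out 11.0 kcal/mol too low.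

B: The new bond?

A: For the bond to oxygen, the blind forecast of 1.75 Å for C1-O7 at the transition state came out 0.10 Å too short, which counts as a hit.

B: The old one?

A: For the bond to nitrogen, the forecast of 1.95 Å for C1-N6 came out 0.02 Å too long, which counts as a hit.

B: And the place of the saddle point on the path?

A: On that, the blind forecast that the transition state would be late does not hold: this is a central transition state.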